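At the reactant end of the path, no bond joins the two partners, and the step is drawn as `c1ccc([N+:8](=[CH2:3])[O-:1])cc1.C1CC1[CH:7]=[CH2:9]>>c1ccc([N:8]2[CH2:3][C@H:7](C3CC3)[CH2:9][O:1]2)cc1`. The step drawn here, read from left to right, is a 1,3-dipolar cycloaddition of a nitrone to an alkene. In the nitrone, N8 carries a phenyl ring and the formal positive charge; it is joined to the methylene carbon C3 by a double bond and to O1, which bears the formal negative charge, by a single bond. In the alkene, C7 carries a cyclopropyl group and is joined by a double bond to the terminal methylene carbon C9. The drawing of the product calls for two new bonds: C3-C7 forms and O1-C9 forms. C3-N8 drops to a single bond, and C7-C9 drops to a single bond. N8-O1 is drawn as a single bond on both sides. The product holds a five-membered ring with the nitrogen and oxygen atoms adjacent. Its ring runs through N8, C3, C7, C9 and O1 and back to N8. The phenyl ring stays on N8 and the cyclopropyl group stays on C7, and the drawing of the product carries neither formal charge. C7 is drawn as a stereocentre in the product.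

The structures leave three matters open: the height of the barrier, the place of the transition state on the path, and the progress of the bond changes there. For the energies, unless something else is named, an energy here is an electronic energy at B3LYP-D3(BJ)/def2-SVP in the gas phase and a barrier is counted from the complex of the two partners. For the bonds, bond orders are Wiberg bond orders in the IAO basis. The pairs to watch along the path are C3 with C7 and O1 with C9. Once 24% of the stretch of the path in which the bonds change lies behind, the electronic energy at B3LYP-D3(BJ)/def2-SVP in the gas phase has come to 8.2 kcal/mol above the complex of the two partners; C3-C7 measures 2.54 Å (bond order 0.11), O1-C9 measures 2.44 Å (0.11).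

Where does the transition state lie? The transition state lies at 51% of the stretch of the path in which the bonds change. How high does it stand? The climb to it comes out as a barrier of 12.8 kcal/mol above the complex of the two partners, in electronic energy at B3LYP-D3(BJ)/def2-SVP in the gas phase. Beside it stands a barrier of 16.5 kcal/mol above the complex of the two partners, in electronic energy at ωB97M-V/def2-TZVP//B3LYP-D3(BJ)/def2-SVP in the gas phase. How far have the bond changes come at that saddle point? Judged by how far the bond changes have come at the transition state, 37% on average (under 40% early, over 60% late), the transition state is early; the per cent of the stretch says where it lies on the way, which is another measure. At the transition state the reacting atoms form a ring of five atoms, and its shape is exo. The path has a single stage.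

The same two bonds, C3-C7 and O1-C9, are the ones to look at next. Once 97% of the stretch of the path in which the bonds change lies behind, the electronic energy at B3LYP-D3(BJ)/def2-SVP in the gas phase has come to 18.1 kcal/mol below the complex of the two partners; C3-C7 measures 1.62 Å (bond order 0.93), O1-C9 measures 1.62 Å (0.86). From the point at 97% of that stretch the energy has 9.9 kcal/mol yet to fall to the minimum at the product end of the path. The calculation gives a reaction energy that comes to -28.0 kcal/mol between the minima at the two ends of the path, in electronic energy at B3LYP-D3(BJ)/def2-SVP in the gas phase.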